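The bonds at issue in `c12c(cc(Cl)c[n:2]2)c(C2NCCN=2)c(s1)-c1ccccc1.[CH3:7][Br:9]>>N1=C(NCC1)c1c2c(sc1-c1ccccc1)[n+:2]([CH3:7])cc(c2)Cl.[Br-:9]` are N2-C7, which forms, and C7-Br9, which breaks. The substrate `N1=C(c2c(-c3ccccc3)sc3c2cc(Cl)c[n:2]3)NCC1` is built on a six-membered ring bearing the chlorine, fused to a five-membered ring holding sulfur, which bears the phenyl group and a further five-membered ring with two nitrogens. N2 is the ring nitrogen next to the carbon that bears sulfur, and it carries no substituent. In the bromomethane `[CH3:7][Br:9]`, C7 is the methyl carbon bound to Br9. In the products `[n+:2]1(cc(Cl)cc2c1sc(c2C1NCCN=1)-c1ccccc1)[CH3:7]` and `[Br-:9]`, N2 bears the methyl group and a formal positive charge, and Br9 stands alone as bromide.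

The step is a halide displacement at carbon by a pyridine-type nitrogen.

How high is the saddle point between these two sides? And once a number stands, what exactly does it measure?

One convention first: gas-phase electronic energy is meant, counted from the separated molecules, unless said otherwise. A neural network potential named OrbMol v2 yielded both energies and geometries. The step carries a 30.2 kcal/mol barrier in electronic energy above the separate molecules. The path was traced from one starting conformer.

What does that number become in another kind of energy? In the treatment of low modes after Grimme, each vibration's entropy lies between that of a harmonic oscillator and that of a free rotor, the softer the vibration the closer to the rotor, while zero-point energy and enthalpy stay harmonic. With that treatment the step carries a 42.3 kcal/mol barrier in free energy (low modes treated after Grimme, at 298 K and 1 atm) above the separate molecules. Put as a shift, in free energy, the barrier counted from the isolated molecules is 12.1 kcal/mol above its value in electronic energy.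

From where is the barrier counted? Two partners offer two zeros: the molecules apart, or the pair they form. The same saddle point, in electronic energy, carries a 32.8 kcal/mol barrier in electronic energy above the complex of both partners. The electronic barrier is 2.6 kcal/mol higher from the complex of both partners than from the separate molecules. In free energy, the same saddle point carries a 35.0 kcal/mol barrier in free energy above the complex of both partners. The potential stands in for ωB97M-V with def2-TZVPD.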